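The ring of reacting atoms at the saddle point of `Br[c:2]1[cH:3][cH:1]o[cH:9]1.FC(F)(F)/[N:8]=[CH:5]/c1ccccc1>>FC(F)(F)[N:8]1[C@H:9]2O[C@H:1]([CH:3]=[C:2]2Br)[C@H:5]1c1ccccc1` has six members: C1, C3, C2, C9, N8 and C5. Its shape at the saddle point is exo, with phenyl as the reference group. As drawn, from left to right, this step is a hetero-Diels-Alder reaction of a diene with a heterodienophile.

In `Br[c:2]1[cH:3][cH:1]o[cH:9]1` the ring oxygen stands between C1 and C9, and the bromine atom is attached to C2. In `FC(F)(F)/[N:8]=[CH:5]/c1ccccc1` C5 carries the phenyl group, N8 carries the trifluoromethyl group, and a double bond joins the two atoms. Two bonds form, C1-C5 and C9-N8, and the oxygen becomes a bridge between C1 and C9 in `FC(F)(F)[N:8]1[C@H:5](c2ccccc2)[C@H:1]2[CH:3]=[C:2](Br)[C@@H:9]1O2`. C5-N8 drops to a single bond. C1-C3 and C2-C9 each drop to a single bond, and C3-C2 rises to a double bond, with the bromine atom on C2 in the product.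

The saddle point and the minima on both sides were optimised at B3LYP-D3(BJ)/def2-SVP, and every other level is a single point on those geometries. What remains open concerns this saddle point alone. How far does the barrier differ from level to level, and in which direction? What reaction energy does each level assign to the step? Energies are given in electronic energy at B3LYP-D3(BJ)/def2-SVP in the gas phase and a barrier is counted from the separated molecules, unless something else is named.

One level changes the basis set alone. With B3LYP-D3(BJ)/def2-SVP as the reference, B3LYP-D3(BJ)/def2-TZVP//B3LYP-D3(BJ)/def2-SVP gives a barrier, counted from the separated molecules, that is 5.2 kcal/mol higher, in electronic energy in the gas phase. The next level changes both the functional and the basis set. With B3LYP-D3(BJ)/def2-SVP as the reference, M06-2X/6-31G(d)//B3LYP-D3(BJ)/def2-SVP gives a barrier, counted from the separated molecules, that is 1.4 kcal/mol lower, in electronic energy in the gas phase. A third level replaces the functional and keeps the basis set. With B3LYP-D3(BJ)/def2-SVP as the reference, PBE0-D3(BJ)/def2-SVP//B3LYP-D3(BJ)/def2-SVP gives a barrier, counted from the separated molecules, that is 4.0 kcal/mol lower, in electronic energy in the gas phase.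

The barriers themselves come next, in the same order of levels, with the reference level at the head and one further level at the end. With the saddle point and the minima on both sides kept as optimised at B3LYP-D3(BJ)/def2-SVP, the barrier in electronic energy above the separated molecules in the gas phase comes to 21.1 kcal/mol at B3LYP-D3(BJ)/def2-SVP, 26.3 kcal/mol at B3LYP-D3(BJ)/def2-TZVP, 19.7 kcal/mol at M06-2X/6-31G(d), 17.1 kcal/mol at PBE0-D3(BJ)/def2-SVP and 22.1 kcal/mol at ωB97X-D/def2-SVP.

Now the reaction energies, in the same order of levels. The step as drawn carries a reaction energy of -1.3 kcal/mol in electronic energy between the separate, relaxed molecules of the two sides at B3LYP-D3(BJ)/def2-SVP in the gas phase. The level with the other basis set assigns it a reaction energy of 5.4 kcal/mol in electronic energy between the separate, relaxed molecules of the two sides at B3LYP-D3(BJ)/def2-TZVP//B3LYP-D3(BJ)/def2-SVP in the gas phase. For the next level the calculation finds a reaction energy of -6.6 kcal/mol in electronic energy between the separate, relaxed molecules of the two sides at M06-2X/6-31G(d)//B3LYP-D3(BJ)/def2-SVP in the gas phase. Then comes a reaction energy of -9.8 kcal/mol in electronic energy between the separate, relaxed molecules of the two sides at PBE0-D3(BJ)/def2-SVP//B3LYP-D3(BJ)/def2-SVP in the gas phase. The series closes with a reaction energy of -7.3 kcal/mol in electronic energy between the separate, relaxed molecules of the two sides at ωB97X-D/def2-SVP//B3LYP-D3(BJ)/def2-SVP in the gas phase. Outside that comparison, ωB97M-V/def2-TZVP, which benchmarks usually find more accurate, gives this step a barrier of 23.1 kcal/mol and a reaction energy of -4.6 kcal/mol on the same geometries. In electronic energy the step is therefore downhill, not uphill.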